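Let us begin with what sits on the reacting carbons in `FC(F)[C:7](/[CH:3]=[CH:5]/COC[CH:2]=[CH2:4])=[CH2:1]>>FC(F)[C:7]1=[CH:3][C@H:5]2COC[C@@H:2]2[CH2:4][CH2:1]1`. C7 carries the difluoromethyl group and is joined to C1, a methylene end, and to C3. C3 is doubly bonded to C5, and C5 carries the chain that runs through a methylene carbon, the ether oxygen and a second methylene carbon to C2. C2 in turn is doubly bonded to C4, the terminal methylene of the allyl arm. The step drawn here, read from left to right, is an intramolecular Diels-Alder reaction. Two bonds form, C5-C2 and C1-C4. C3-C7 rises to a double bond, and C5-C3, C7-C1 and C2-C4 each drop to a single bond. The drawn product holds a six-membered ring fused to a five-membered ring that contains the ether oxygen. On the path we follow here the ring fusion is trans.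

What might one foresee from these structures alone? The forecaster reasoned that the difluoromethyl group sat on a carbon that was no bonding terminus. The forecaster concluded that the reaction would rely on its intramolecular advantage. The forecaster argued that the short tether would exact a real price at the trans fusion. The barrier was expected to carry that price. The forecaster thought the tether would force C5 and C2 close while C1 and C4 were still apart. It judged C5 the more electron-rich terminus of the diene, and it expected C5-C2 to change before C1-C4. The forecaster assumed a concerted pericyclic step, and it expected a single stage with no intermediate. The transition state should lie about midway between the two ends of the path.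

Now we walk the path from the reactant end. Energies are given in electronic energy at B3LYP-D3(BJ)/def2-SVP in the gas phase and a barrier is counted from the minimum at the reactant end of the path, unless something else is named. Bond orders are Wiberg bond orders in the IAO basis and charges are IAO charges.

We look at C5-C2 and C1-C4, and at 23% of the stretch of the path in which the bonds change, the electronic energy at B3LYP-D3(BJ)/def2-SVP in the gas phase is 14.6 kcal/mol above the minimum at the reactant end of the path, with C5-C2 at 2.45 Å (bond order 0.12), C1-C4 at 2.57 Å (0.12).

Where on this stretch does the transition state lie? The transition state comes at 46% of the stretch of the path in which the bonds change. The blind forecast that the transition state would be central does not hold: early or late is judged here by the bond orders: on average the two forming bonds have come 34% of their way at the transition state (early under 40%, late over 60%), which makes it early; the place on the way, in per cent of the stretch, is a second measure.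

How high is the barrier? The calculation gives a barrier of 23.1 kcal/mol at ωB97M-V/def2-TZVP//B3LYP-D3(BJ)/def2-SVP in the gas phase, in electronic energy, above the minimum at the reactant end of the path. Beside it stands a barrier of 18.6 kcal/mol at B3LYP-D3(BJ)/def2-SVP in the gas phase, in electronic energy, above the minimum at the reactant end of the path. The blind forecast of 27.0 kcal/mol for the barrier in electronic energy above the minimum at the reactant end of the path at B3LYP-D3(BJ)/def2-SVP in the gas phase was 8.4 kcal/mol too high.

And do C5-C2 and C1-C4 change one after the other? The blind forecast that C5-C2 would change before C1-C4 along the path does not hold: along the path C1-C4 and C5-C2 change together. Bond by bond, C5-C2 has made half of its change by 57% of the stretch of the path in which the bonds change, and C1-C4 has made half of its change by 55% of that stretch. The blind forecast that the path would run in one stage holds: the path has a single stage.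

We return to C5-C2 and C1-C4 once more, and at 100% of the stretch of the path in which the bonds change, the electronic energy at B3LYP-D3(BJ)/def2-SVP in the gas phase is 25.0 kcal/mol below the minimum at the reactant end of the path, with C5-C2 at 1.63 Å (bond order 0.91), C1-C4 at 1.65 Å (0.96). The point at 100% of that stretch is not the path's end: its energy stands 13.8 kcal/mol above the minimum at the product end of the path. The step as drawn has a -38.8 kcal/mol reaction energy at B3LYP-D3(BJ)/def2-SVP in the gas phase, in electronic energy, between the minima at the two ends of the path.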